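Trust only what is drawn, and check even that atom by atom. At the reactant end of the path there are two partners, and no bond joins them. The reaction as drawn is `[CH2:5]=[N+:4]=[N-:3].COC[C:8](C)=[S:6]>>COC[C@:8]1(C)[N:3]=[N:4][CH2:5][S:6]1`. The step drawn here, read from left to right, is a 1,3-dipolar cycloaddition of a diazo compound to a thiocarbonyl group.

Which atom is which? In `[CH2:5]=[N+:4]=[N-:3]`, C5 is the methylene carbon, N4 the central nitrogen with the formal positive charge, and N3 the terminal nitrogen with the formal negative charge. In `COC[C:8](C)=[S:6]`, S6 is the sulfur, doubly bonded to C8, and C8 carries a methyl group and a methoxymethyl group. Both of these groups are drawn alike on the two sides of the arrow.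

Now compare the two sides. Two bonds form: C5-S6 joins the methylene carbon to the sulfur, and N3-C8 joins the terminal nitrogen to the thiocarbonyl carbon. C5-N4 drops to a single bond, and S6-C8 drops to a single bond. The drawn product holds a ring of five atoms. In that ring, C8 has four neighbours: the methyl group, the methoxymethyl group, N3 and S6.

So much for the drawing. Energies and bond orders have to come from the calculation. Throughout, energies are given in electronic energy at B3LYP-D3(BJ)/def2-SVP in the gas phase, unless something else is named, and a barrier is counted from the complex of the two partners. For the bonds, bond orders are Wiberg bond orders in the IAO basis.

How far apart do C5 and S6 stand, and N3 and C8, at the opening of the stretch? At 2% of the stretch of the path in which the bonds change the electronic energy at B3LYP-D3(BJ)/def2-SVP in the gas phase is 2.0 kcal/mol above the complex of the two partners, with C5-S6 at 3.01 Å (bond order 0.06), N3-C8 at 2.75 Å (0.06).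

Where does the transition state lie? The transition state lies at 47% of the stretch of the path in which the bonds change.

How high is it, at each of two levels? The path carries a barrier of 7.3 kcal/mol in electronic energy above the complex of the two partners at B3LYP-D3(BJ)/def2-SVP in the gas phase. Beside it stands a barrier of 8.9 kcal/mol in electronic energy above the complex of the two partners at ωB97M-V/def2-TZVP//B3LYP-D3(BJ)/def2-SVP in the gas phase.

How far have the bond changes come at that saddle point? Judged by how far the bond changes have come at the transition state, 31% on average (under 40% early, over 60% late), the transition state is early; the per cent of the stretch says where it lies on the way, which is another measure.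

Is there any intermediate stage to account for? The path has a single stage.

What do C5-S6 and N3-C8 look like on the far side of the transition state? At 73% of the stretch of the path in which the bonds change the electronic energy at B3LYP-D3(BJ)/def2-SVP in the gas phase is 2.1 kcal/mol below the complex of the two partners, with C5-S6 at 2.16 Å (bond order 0.73), N3-C8 at 1.95 Å (0.63).

Careful: the point at 73% of that stretch is not the path's end: its energy stands 22.4 kcal/mol above the minimum at the product end of the path. The step has a reaction energy in electronic energy between the minima at the two ends of the path at B3LYP-D3(BJ)/def2-SVP in the gas phase that comes to -24.5 kcal/mol.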